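Start with what sits on the reacting atoms in the drawing: `C[S@@:2](=O)[O:4][CH2:8][C:9](c1ccccc1Cl)=[CH2:6]>>C[S@:2](=O)([CH2:6][C:9](c1ccccc1Cl)=[CH2:8])=[O:4]`. The step drawn here, read from left to right, is a [2,3] rearrangement of an allyl sulfinate to an allyl sulfone. In the reactant, S2 carries a methyl group, a doubly bonded oxygen and the singly bonded O4. O4 is bonded to the methylene carbon C8, and C8 is bonded to C9. C9 carries a phenyl ring with a chlorine on the ring carbon next to the point of attachment, and it is doubly bonded to the terminal methylene carbon C6. S2 and C6 have no bond between them in the reactant; they stand at the two ends of the chain S2, O4, C8, C9, C6. At the saddle point, these reacting atoms form a ring of five atoms. The new bond C6-S2 forms and C8-O4 breaks. C6-C9 drops to a single bond, C9-C8 rises to a double bond, and O4-S2 rises to a double bond. In the product, S2 bears two doubly bonded oxygens, the methyl group and C6, and C8 is the terminal methylene on C9. Barriers from the reactant at its lowest located minimum, in electronic energy, in the gas phase, on geometries optimised at B3LYP-D3(BJ)/def2-SVP. The barrier of this step: 39.1 kcal/mol at M06-2X/def2-TZVP; 38.0 kcal/mol at ωB97M-V/def2-TZVP; the move, -1.1 kcal/mol. In its class, 38 steps computed alike, the same change comes to -1.4 kcal/mol in the median and to between -1.8 kcal/mol and -1.1 kcal/mol in eight of ten: this step lies at the upper edge of that span. For a next step of this class computed alike, add the class's median to its barrier at M06-2X/def2-TZVP and allow 0.4 kcal/mol either way for the barrier at ωB97M-V/def2-TZVP: it held in eight of ten or more of these steps. Left as it stands, this step's 39.1 kcal/mol at M06-2X/def2-TZVP lies 1.1 kcal/mol from its barrier at ωB97M-V/def2-TZVP; once the median is added the distance is 0.3 kcal/mol (the sum: 37.7 kcal/mol): within the allowance. This step belongs to the 38 steps counted.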